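A forecaster looking at this step had the drawn structures and nothing computed: `C[C@:9]1([C:6](=O)c2ccc(Br)cc2)[CH:1]=[CH:5][CH:4]=[CH:3]1>>C[C:9]1=[CH:3][CH:4]=[CH:5][C@@H:1]1[C:6](=O)c1ccc(Br)cc1`. The step drawn here, read from left to right, is a [1,5]-sigmatropic shift of an acyl group around a cyclopentadiene ring. The reactant holds a five-membered carbon ring with two double bonds. C9 is its quaternary carbon, and it bears a methyl group and C6, the carbonyl carbon of an aroyl group whose benzene ring carries bromine. In the product C6 stands on C1, the ring neighbour of C9, and C1 still carries its hydrogen. C9 keeps the methyl group and now has a double bond to C3. Reading the drawing, C6-C9 breaks and C6-C1 forms, C9-C3 and C5-C4 rise to double bonds, and C1-C5 and C4-C3 drop to single bonds. That much anyone can see. The drawing cannot show how high the climb is, how long the two partial bonds are at the saddle point, or how far each has come there.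

The forecaster reasoned that the carbonyl could accept electron density from the diene at the transition state. It reasoned that the aryl ring would further support an electron-poor migrating carbon. The barrier should then lie below what a simple alkyl migration would need. The forecaster judged the product to be the more stable end of the step. It reasoned that the aroyl group would leave a quaternary carbon for a ring carbon bearing hydrogen. It reasoned that the methyl group would end up on a trisubstituted alkene carbon. A step running downhill should have its transition state on the reactant side. The forecaster concluded that this one would be early. The forecaster expected that character to show in the lengths, with the forming C6-C1 bond the longer of the two partial bonds.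

Each of these claims needs its number. Is there one saddle point to measure, or are there several? The path has a single stage.

What are the distances, then? For the breaking bond the calculation has a C6-C9 distance of 1.55 Å at the reactant end of the path and a C6-C9 distance of 1.90 Å at the transition state. The forecast of 2.15 Å for C6-C9 came out 0.25 Å too long. The forming bond ends at a C6-C1 distance of 1.53 Å at the product end of the path, and the optimised saddle point has a C6-C1 distance of 1.90 Å at the transition state. The forecast of 2.25 Å for C6-C1 came out 0.35 Å too long. Set side by side, C6-C1 at the transition state, 1.90 Å, and C6-C9, 1.90 Å, are about the same.

A distance still leaves open what has become of the bonding, so a second measure is needed. Bond orders are Wiberg bond orders in the IAO basis and charges are IAO charges, at B3LYP-D3(BJ)/def2-SVP. The saddle point carries a bond order of 0.44 for C6-C9 at the transition state and a bond order of 0.43 for C6-C1. What of the ring? The two ring bonds drawn double on the right show a bond order of 1.29 for C9-C3 and a bond order of 1.42 for C5-C4. The two drawn single there show a bond order of 1.34 for C1-C5 and a bond order of 1.45 for C4-C3.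

How far have the two main bonds come? C6-C9 has made 53% of its change in bond order, and C6-C1 has made 45% of its change in bond order. On average the two forming and breaking bonds stand at 49% of their change in bond order, and the calculation adds a synchronicity of 0.92 at the transition state. As to where the saddle point stands on the path, the blind forecast that the transition state would be early does not hold: this is a central transition state.

Only the energies remain, and a number means nothing until its convention is fixed. Unless something else is named, an energy here is an enthalpy at PBE0-D3(BJ)/def2-TZVP on geometries from B3LYP-D3(BJ)/def2-SVP in the gas phase, and a barrier is counted from the minimum at the reactant end of the path. How do the two ends of the step compare? The calculation arrives at a reaction energy in enthalpy between the minima at the two ends of the path at PBE0-D3(BJ)/def2-TZVP//B3LYP-D3(BJ)/def2-SVP in the gas phase that comes to -5.4 kcal/mol.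

Does the surrounding medium matter for the climb? Going from the gas phase to a conductor-like polarizable continuum model of toluene at B3LYP-D3(BJ)/def2-SVP, in electronic energy, moves the barrier, counted from the reactant at its lowest located minimum, by 0.3 kcal/mol, which counts as about the same. Going from the gas phase to a conductor-like polarizable continuum model of acetonitrile at B3LYP-D3(BJ)/def2-SVP, in electronic energy, moves the barrier, counted from the reactant at its lowest located minimum, by 0.6 kcal/mol, which counts as about the same.

How high is the climb itself, and how far does its value depend on the method? Keeping the structures of the saddle point and of the minima on both sides as B3LYP-D3(BJ)/def2-SVP gave them, the barrier in enthalpy above the minimum at the reactant end of the path in the gas phase is 19.4 kcal/mol at B3LYP-D3(BJ)/def2-SVP, 17.7 kcal/mol at PBE0-D3(BJ)/def2-SVP, 20.8 kcal/mol at ωB97M-V/def2-TZVP, 20.1 kcal/mol at ωB97X-D/def2-TZVP and 17.1 kcal/mol at PBE0-D3(BJ)/def2-TZVP. The blind forecast of 24.0 kcal/mol for the barrier in enthalpy above the minimum at the reactant end of the path at PBE0-D3(BJ)/def2-TZVP//B3LYP-D3(BJ)/def2-SVP in the gas phase came out 6.9 kcal/mol too high.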